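Which ring of atoms holds the bonds that change? At the saddle point of `[H]/N=[CH:6]\[C:9](O)=[CH:5]/C>>C[CH2:5][C:9](O)=[C:6]=N`, the reacting atoms C5, C9, C6 and H6 form a ring of four atoms.

The class of this step gathers steps that start from one molecule, drawn from a public data set and recomputed at one level, in each of which, as here, a carbon-hydrogen bond forms, a carbon-hydrogen bond breaks, a carbon-carbon single bond becomes a double bond and a carbon-carbon double bond becomes a single bond. For the class it counts which bonds change and which of them share an atom, nothing else in the molecule; no member has more than 8 non-hydrogen atoms.

What is the reactant? It is one open molecule, a chain of four carbon atoms with a nitrogen at one end. C6 stands at that end: it carries H6, a double bond to the nitrogen, which bears a hydrogen of its own, and a single bond to C9. C9 carries a hydroxyl group and a double bond to C5. C5 carries one hydrogen and a methyl group.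

Which bonds change among these atoms? H6 belongs to C6 in the reactant and to C5 in the product: C6-H6 breaks and C5-H6 forms. C9-C6 rises to a double bond, and C9-C5 drops to a single bond.

What is new in the product? C6 now bears no hydrogen and stands between two double bonds, one to C9 and one to the nitrogen. C5 now bears two hydrogens, the former H6 among them, and with its methyl group makes an ethyl group on C9.

Measured from the minimum at the reactant end of the path, the two barriers share one level, B3LYP-D3(BJ)/def2-SVP in the gas phase, which also gave geometries and harmonic frequencies; in this class one molecule passes through the saddle point. A barrier with zero-point energy is the electronic barrier plus the change in the energy that vibrations retain at absolute zero. -4.0 kcal/mol: that is the correction of this step, whose barrier is 77.4 kcal/mol in electronic energy and 73.4 kcal/mol with zero-point energy. Among 194 steps of this class the correction runs from -4.6 kcal/mol to -3.4 kcal/mol in four cases of five, with -4.1 kcal/mol as its median; the step told here lies inside that range. With 4.1 kcal/mol taken off, the electronic barrier met the barrier with zero-point energy within 0.7 kcal/mol in at least four of five counted steps; the same serves for a further step of the class. What the median correction gives here, 73.3 kcal/mol, misses the computed 73.4 kcal/mol by 0.1 kcal/mol: inside the margin.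

How often such an estimate holds was counted on some computed cases of the class; for further cases it may hold less often.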